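`O=Cc1ccccc1[C:7]1=[CH:10][C:5](=[O:1])[C:6](=[O:3])[O:8]1>>O=Cc1ccccc1[C:7]([CH:10]=[C:5]=[O:1])=[O:8].[C-:6]#[O+:3]`

`CC(C)c1ccccc1[C:7]1=[CH:10][C:5](=[O:1])[C:6](=[O:3])[O:8]1>>CC(C)c1ccccc1[C:7]([CH:10]=[C:5]=[O:1])=[O:8].[C-:6]#[O+:3]`

Taken from left to right as drawn, each of the two reactions is a loss of carbon monoxide from a furan-2,3-dione to an alpha-oxoketene.

One group is all that separates the two: the formyl member carries a formyl group on its benzene ring, and the isopropyl member carries an isopropyl group at the same ring position. On the left-hand side of each reaction stands one molecule, a benzene ring joined through C7 to a five-membered ring made of C7, C10, C5, C6 and O8. That five-membered ring holds a double bond between C7 and C10 and two neighbouring carbonyl groups, C5 with O1 and C6 with O3. On the right-hand side stand two molecules: carbon monoxide, made of C6 and O3, and an open-chain alpha-oxoketene, in which C7 is a ketone carbon with O8 as its oxygen and C10 links it to the ketene carbon C5.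

The five-membered ring is gone: O8-C6 breaks and C6-C5 breaks. Every bond on the right joins atoms that are already bonded on the left. O8-C7 rises to a double bond, C5-C10 rises to a double bond, and C10-C7 drops to a single bond. C6-O3, a double bond on the left, is a triple bond on the right, with a formal minus charge on C6 and a formal plus charge on O3.

On the left-hand side the changed group stands on the benzene carbon ortho to the link to C7, three bonds from C7, on no atom whose bonds change and next to none. On the right-hand side it has the same place relative to C7, now the ketone carbon.

Two reaction energies within 1.0 kcal/mol of each other are too close to call; otherwise the more negative one is named as the lower; a reaction energy is, for both members, the difference between the separate, relaxed molecules of the two sides, left-hand side subtracted from right-hand side; the reaction energies compared are electronic ones, from the single level B3LYP-D3(BJ)/def2-SVP; the structures of reactants and products were optimised once, in the gas phase, and both media use them.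

The reaction energies in the gas phase are 20.8 kcal/mol (the formyl member) and 21.4 kcal/mol (the isopropyl member): too close to call, the difference being 0.6 kcal/mol.

Taken in a conductor-like polarizable continuum model of acetonitrile, the reaction energy is 22.2 kcal/mol in the formyl member's case and 23.4 kcal/mol in the isopropyl member's: the formyl member is lower in reaction energy by 1.2 kcal/mol.

Run the isopropyl member's reaction forwards and the formyl member's backwards, on paper: the energy of that exchange is the isopropyl member's reaction energy less the formyl member's.

On going from the gas phase to the conductor-like model of acetonitrile the reaction energy of the formyl member shifts by +1.4 kcal/mol, the one of the isopropyl member by +2.0 kcal/mol: the difference goes from +0.6 kcal/mol to +1.2 kcal/mol, a change of 0.6 kcal/mol.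

For this class the count runs over 341 pairs, which draw on 235 reactions: by size, reaction energies shift by 1.7 kcal/mol in the median and differences change by 0.4 kcal/mol; eight in ten differences change by no more than 1.0 kcal/mol; for the 196 pairs that can be ranked in the gas phase, the ranking in the conductor-like model of acetonitrile is the same in 185, reversed in 1 and too close to call in 10; this pair is one of the pairs counted for the class.

If a pair is a new one of this class, estimate the difference in the conductor-like model of acetonitrile by the one in the gas phase; eight times out of ten the two lie within 1.0 kcal/mol; in 185 of the 196 ranked pairs the lower member stays the same; single reaction energies are shifted at least twice as much, 1.7 kcal/mol against 0.4 kcal/mol in the median; agreement between the two settings is counted; the accuracy of the continuum model is a separate matter.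

For this pair the rule is off by 0.6 kcal/mol, a miss within the 1.0 kcal/mol that covers eight pairs in ten; no ranking can be given in the gas phase; in the conductor-like model of acetonitrile the formyl member is the lower.

How often such an estimate holds was counted on some computed cases of the class; for further cases it may hold less often.

With the geometries unchanged, a better level, ωB97M-V/def2-TZVP, gives gas-phase reaction energies of +12.8 kcal/mol for the formyl member and +13.6 kcal/mol for the isopropyl member.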